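`CO[C@:8]1(c2ccncc2)[CH:4]=[CH:9][C:5]1=O`

What changes in the ring opening of these cyclobutenones when the group on C8 is 4-pyridyl and when it is cyclopropyl?

Both reactions share the same frame: a four-membered ring that holds a ketone, a carbon-carbon double bond and a carbon bearing a methoxy group. In both, C8 carries the methoxy group, C4 and C9 are joined by the double bond, and C5 is the carbonyl carbon. In both, C5-C8 breaks and the ring opens to a chain with a ketene end at C5. C5-C9 rises to a double bond, C4-C8 rises to a double bond, and C9-C4 drops to a single bond. The 4-pyridyl member runs as `CO[C@:8]1(c2ccncc2)[CH:4]=[CH:9][C:5]1=O>>CO/[C:8](c1ccncc1)=[CH:4]\[CH:9]=[C:5]=O`, and the cyclopropyl member as `CO[C@@:8]1(C2CC2)[CH:4]=[CH:9][C:5]1=O>>CO/[C:8](C1CC1)=[CH:4]\[CH:9]=[C:5]=O`.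

The one difference is the second group on C8. That group stands directly on an atom of the breaking bond, C5-C8. What does the exchange do to the barrier, how long is the breaking bond at each saddle point, and where does each step end?

For the energies, the level is ωB97M-V/def2-TZVP//B3LYP-D3(BJ)/def2-SVP in the gas phase and the energies are given in electronic energy, unless something else is named; a barrier is counted from the minimum at the reactant end of the path. On the barrier, going from the cyclopropyl member to the 4-pyridyl member lowers the barrier in electronic energy above the minimum at the reactant end of the path at ωB97M-V/def2-TZVP//B3LYP-D3(BJ)/def2-SVP in the gas phase by 2.7 kcal/mol, from 35.1 kcal/mol to 32.4 kcal/mol.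

Now the saddle points themselves, where the bond orders are of Wiberg's kind, in the IAO basis, at B3LYP-D3(BJ)/def2-SVP. The bond to ask about is the one that carries the varied group on its C8 end: how long is C5-C8 in each member? In the optimised structures, C5-C8 at the transition state of the cyclopropyl member, 2.11 Å, is shorter than that bond at the transition state of the 4-pyridyl member, 2.15 Å. And where on the path does each saddle point stand? In the calculation, the transition state of the 4-pyridyl member is late, and the transition state of the cyclopropyl member is central.

Where does each step end? For the ring-opened chains, the reaction energy in electronic energy between the minima at the two ends of the path at ωB97M-V/def2-TZVP//B3LYP-D3(BJ)/def2-SVP in the gas phase for the cyclopropyl member, -4.9 kcal/mol, is higher than that for the 4-pyridyl member, -9.1 kcal/mol.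

One further pair of barriers closes the answer. The cyclopropyl member comes to a barrier of 30.0 kcal/mol in electronic energy above the minimum at the reactant end of the path at B3LYP-D3(BJ)/def2-SVP in the gas phase for the cyclopropyl member. The 4-pyridyl member comes to a barrier of 26.0 kcal/mol in electronic energy above the minimum at the reactant end of the path at B3LYP-D3(BJ)/def2-SVP in the gas phase for the 4-pyridyl member.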